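`[H]/N=[C:8](/C)[C:3](=C)[C:9](O)=[O:5]`

Student: I keep seeing a barrier quoted as if it were one fixed number; how far does it move for this rearrangement when the level of theory is changed?

Tutor: Start with the bonds. C8-O5 forms and C3-C8 breaks. Here is the step with its labels: `[H]/N=[C:8](/C)[C:3](=C)[C:9](O)=[O:5]>>[H]/N=[C:8](/C)[O:5][C:9](O)=[C:3]=C`. In the reactant `[H]/N=[C:8](/C)[C:3](=C)[C:9](=[O:5])O` the imine carbon C8 is bonded to C3, the carbon that also carries the methylene group and the acid carbon C9. O5 is the carbonyl oxygen on C9. In the product `[H]/N=[C:8](/C)[O:5][C:9](O)=[C:3]=C` C8 is attached to O5, so the imine group has moved from carbon to oxygen. Along the way C9-O5 drops to a single bond and C9-C3 rises to a double bond, which leaves C3 doubly bonded on both sides. At the saddle point the four reacting atoms C8, C3, C9 and O5 form a ring of four atoms.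

The saddle point and the minima on both sides of it were optimised at B3LYP-D3(BJ)/def2-SVP; every other level is a single point on those geometries. One convention is needed now: unless something else is named, an energy here is an electronic energy at B3LYP-D3(BJ)/def2-SVP in the gas phase, and a barrier is counted from the minimum at the reactant end of the path.

How high is the barrier at the geometry's own level, what does the same functional give when its dispersion term is left out, and what does the other functional with its own basis set give? The calculation gives the climb three times over: on the geometries optimised at B3LYP-D3(BJ)/def2-SVP, the saddle point's and those of the minima on both sides, the barrier in electronic energy above the minimum at the reactant end of the path in the gas phase comes to 75.9 kcal/mol at B3LYP/def2-SVP, 79.9 kcal/mol at M06-2X/def2-TZVP and 76.5 kcal/mol at B3LYP-D3(BJ)/def2-SVP.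

And the reaction energy? At the geometry's own level the calculation gives a reaction energy of 44.8 kcal/mol in electronic energy between the minima at the two ends of the path at B3LYP-D3(BJ)/def2-SVP in the gas phase. The second level gives a reaction energy of 43.3 kcal/mol in electronic energy between the minima at the two ends of the path at B3LYP/def2-SVP//B3LYP-D3(BJ)/def2-SVP in the gas phase. The third gives a reaction energy of 42.5 kcal/mol in electronic energy between the minima at the two ends of the path at M06-2X/def2-TZVP//B3LYP-D3(BJ)/def2-SVP in the gas phase.

Now the shifts in the barrier against the geometry's own level, your actual question. According to the calculation, going from B3LYP-D3(BJ)/def2-SVP to B3LYP/def2-SVP//B3LYP-D3(BJ)/def2-SVP, in electronic energy in the gas phase, moves the barrier, counted from the minimum at the reactant end of the path, by 0.5 kcal/mol, which counts as about the same. For the other functional, going from B3LYP-D3(BJ)/def2-SVP to M06-2X/def2-TZVP//B3LYP-D3(BJ)/def2-SVP, in electronic energy in the gas phase, raises the barrier, counted from the minimum at the reactant end of the path, by 3.4 kcal/mol.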